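`O=[S@@:6]1[O:9][CH2:4][CH:8]=[CH:2][C@@H:5]1c1ccoc1`

What has to be made and broken at C5-S6, C4-O9 and their neighbours in `O=[S@@:6]1[O:9][CH2:4][CH:8]=[CH:2][C@@H:5]1c1ccoc1>>O=[S:6]=[O:9].c1cc(/[CH:5]=[CH:2]\[CH:8]=[CH2:4])co1`?

The step drawn here, read from left to right, is a retro-hetero-Diels-Alder loss of sulfur dioxide from a sultine to a diene.

Two bonds have to break: C5-S6 and C4-O9. No pair of atoms that stands apart in the reactant is joined by a new connection in the products. The left side holds one molecule, the sultine `O=[S@@:6]1[O:9][CH2:4][CH:8]=[CH:2][C@@H:5]1c1ccoc1`, a six-membered ring of S6, O9, C4, C8, C2 and C5. The right side holds two molecules, sulfur dioxide `O=[S:6]=[O:9]` and the diene `[CH2:4]=[CH:8]/[CH:2]=[CH:5]\c1ccoc1`. In the sulfur dioxide, O9-S6 rises to a double bond. In the carbon chain, C5-C2 rises to a double bond, C8-C4 rises to a double bond, and C2-C8 drops to a single bond. The open chain of the diene runs C5, C2, C8, C4, with C4 as its methylene end. The furan ring stands on C5, joined through a ring carbon that is not next to the furan oxygen. C5 and S6 are both stereocentres in the sultine, and neither is a stereocentre in the products. The new C5-C2 double bond is drawn cis, with the furan ring and C8 on the same side.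

The class is one in which one molecule becomes two; geometries, harmonic frequencies and energies are all computed at B3LYP-D3(BJ)/def2-SVP in the gas phase; a reaction energy here is the product side's energy less the reactant side's, taken between the separate, relaxed molecules of the two sides; each species counts as an ideal gas at 1 atm, 298.15 K. This step's reaction energy: 13.1 kcal/mol in electronic energy, -2.9 kcal/mol in free energy; the correction is -16.0 kcal/mol. -13.9 kcal/mol is the entropy term by itself: splitting one molecule into two trades vibration for translation and rotation; the remaining -2.1 kcal/mol of the correction comes from zero-point energy and thermal enthalpy. Leaving the class aside and counting all 8,144 computed steps in which one molecule becomes two, none larger than 24 non-hydrogen atoms, the middle one of the corrections is -15.1 kcal/mol; four in five stay between -17.1 kcal/mol and -13.3 kcal/mol; where no class is known, take 15.1 kcal/mol off the electronic reaction energy and keep a margin of 2.0 kcal/mol. The margin is too narrow for some kinds of splitting, though, which take off about 18 kcal/mol. Within the class, over 326 counted steps, the correction has its median at -16.3 kcal/mol; -17.0 kcal/mol to -15.7 kcal/mol holds four of five; this step's own correction lies inside that range. The reaction energy in free energy of a further step of this class is estimated by its electronic reaction energy less 16.3 kcal/mol, the margin being 0.7 kcal/mol, that range's farthest reach from its median; a margin here is on the correction alone, not on the reaction energy's own accuracy. The coarser rule, worked on this step, gives -2.0 kcal/mol where the calculation has -2.9 kcal/mol: 0.9 kcal/mol apart, inside the coarser rule's margin of 2.0 kcal/mol. With the class known, 13.1 kcal/mol less 16.3 kcal/mol comes to -3.2 kcal/mol, which leaves 0.3 kcal/mol to the computed -2.9 kcal/mol, inside the class's margin of 0.7 kcal/mol; on this step the class's rule is the closer of the two. Oxidised sulfur needs a larger basis than def2-SVP. This step's electronic reaction energy is better taken from ωB97M-V/def2-TZVP, which on the same geometries gives +7.9 kcal/mol.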